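I start with what is drawn. The reaction as written is `[H]/[N:5]=[CH:3]/[C:4](C)=[CH:6]\C.O[CH3:9]>>C[CH:6](/[C:4](C)=[CH:3]\[NH2:5])[CH2:9]O`. N5 carries one hydrogen and a double bond to C3. C3 is joined to C4. C4 bears a methyl group and a double bond to C6. C6 bears a methyl group of its own. The partner is methanol: C9 holds the hydroxyl group and the named hydrogen H9.

Now I compare the two sides. C9 sits on C6 in the drawn result, with its hydroxyl group still in place. The former H9 sits on N5, which ends with two hydrogens. So C9 trades H9 for C6. I write that down bond by bond. C6-C9 forms. N5-H9 forms. C9-H9 breaks. N5-C3 drops to a single bond. C4-C3 rises to a double bond. C6-C4 drops to a single bond. C3 keeps its hydrogen, and C4 keeps its methyl group. C6 ends with three carbon neighbours.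

I trace the reacting atoms: N5, C3, C4, C6, C9, H9, and back to N5. That makes a ring of six atoms.

Three things are open for me. How high is the barrier? Where on the path does the transition state lie? Do the bonds change together or one after the other?

I fix my terms. Barriers are counted from the complex of the two partners; unless something else is named they are given in electronic energy, in the gas phase, at B3LYP-D3(BJ)/def2-SVP. Bond orders are Wiberg bond orders in the IAO basis.

I walk the path now. The atoms to watch are H9, C9, N5 and C6. At 25% of the stretch of the path in which the bonds change the electronic energy at B3LYP-D3(BJ)/def2-SVP in the gas phase is 44.1 kcal/mol above the complex of the two partners, with C6-C9 at 2.51 Å (bond order 0.09), N5-H9 at 1.53 Å (0.19), C9-H9 at 1.17 Å (0.74).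

Next I go to the top of the path. Where does it stand? The transition state lies at 35% of the stretch of the path in which the bonds change, and judged by how far the bond changes have come, the transition state is central. How high is it? The climb comes out as a barrier of 54.9 kcal/mol in electronic energy above the complex of the two partners at B3LYP-D3(BJ)/def2-SVP in the gas phase. Beside it stands a barrier of 60.1 kcal/mol in electronic energy above the complex of the two partners at ωB97M-V/def2-TZVP//B3LYP-D3(BJ)/def2-SVP in the gas phase.

Now the order of events. Does the path split into stages? The path runs in one stage. Which bonds have come further at the top? N5-H9 is further along than C6-C9 at the transition state, and at the transition state, C9-H9 is further along than C6-C9. And each bond on its own? C9-H9 is half changed at 32% of the stretch of the path in which the bonds change, N5-H9 is half changed at 33% of that stretch, and C6-C9 is half changed at 45% of that stretch.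

I take one more look at the same three bonds. At 99% of the stretch of the path in which the bonds change the electronic energy at B3LYP-D3(BJ)/def2-SVP in the gas phase is 17.2 kcal/mol above the complex of the two partners, with C6-C9 at 1.88 Å (bond order 0.86), N5-H9 at 1.01 Å (0.90), C9-H9 at 2.03 Å (0.02).

The point at 99% of that stretch is not the path's end: its energy stands 27.2 kcal/mol above the minimum at the product end of the path. The calculation gives a reaction energy in electronic energy between the minima at the two ends of the path at B3LYP-D3(BJ)/def2-SVP in the gas phase that comes to -10.0 kcal/mol.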